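Which bonds change when this bicyclic adduct gives up carbon dioxide, and which molecules stand on each side?

In the step as drawn, `COC(=O)[C@]1(CO)C[C@H:9]2[CH:1]=[CH:5][C@@H:3]1[C:6](=O)[O:8]2>>O=[C:6]=[O:8].COC(=O)[C@]1(CO)C[CH:9]=[CH:1][CH:5]=[CH:3]1`, C3 carries one hydrogen and is bonded to C5, to the carbonyl carbon C6 and to a ring carbon bearing both a methyl ester group and a hydroxymethyl group. C9 carries one hydrogen and is bonded to C1, to O8 and to a ring methylene carbon.

The step drawn here, read from left to right, is a retro-Diels-Alder loss of carbon dioxide from the bicyclic adduct of a 2-pyrone and an alkene.

The reactant is a bicycle built on a six-membered carbocycle. C3 and C9 are its bridgeheads. One link between them is the bridge of C6 and O8, where C6 also has its carbonyl oxygen. A second link runs through C5 and C1, which share a double bond.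

The right side holds two separate molecules. One is carbon dioxide, `O=[C:6]=[O:8]`, which contains C6, O8 and the carbonyl oxygen of C6. The other, `COC(=O)[C@@]1(CO)C=CC=CC1`, is a cyclohexadiene with one ring and two carbon-carbon double bonds.

Two bonds break: C3-C6 and C9-O8. No pair of atoms on the right has a bond that it lacks on the left. C3-C5 rises to a double bond. C1-C9 rises to a double bond. C5-C1 drops to a single bond. O8-C6 rises to a double bond.

The comparison is of electronic energies in the gas phase; both levels are run on one set of geometries, from B3LYP-D3(BJ)/def2-SVP; a reaction energy is the difference between the separate, relaxed molecules of the two sides.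

From M06-2X/def2-TZVP to ωB97M-V/def2-TZVP this step's reaction energy goes from -1.5 kcal/mol to 0.0 kcal/mol: a shift of +1.5 kcal/mol.

Over 384 counted steps of this class, the median shift is +1.8 kcal/mol and eight of ten fall between +1.4 kcal/mol and +2.4 kcal/mol; this step, one of those counted, lies inside that span.

With a further step of this class in hand, the class's rule gives its reaction energy at ωB97M-V/def2-TZVP as the one at M06-2X/def2-TZVP plus 1.8 kcal/mol; the margin is 0.6 kcal/mol, that span's farthest reach from its median; the margin is on the shift between the two levels alone, not on how accurate either level is.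

This step by the rule: -1.5 kcal/mol plus 1.8 kcal/mol comes to 0.3 kcal/mol; the value computed at ωB97M-V/def2-TZVP is 0.0 kcal/mol, a gap of 0.3 kcal/mol, inside the margin.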